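Starting from the groups as drawn in `C/[CH:7]=[CH:2]/[C:1](C)=[CH:4]/N>>C[CH:7]1[CH:2]=[C:1](C)[CH:4]1N`: a methyl group sits on C7, another methyl group on C1, and an amino group on C4, while C2 bears one hydrogen. The bonds that change in this step: a carbon-carbon bond forms, a carbon-carbon single bond becomes a double bond and two carbon-carbon double bonds become single bonds; the members of its class, steps that start from one molecule, drawn from a public data set and recomputed here, share this pattern. The class takes in which changing bonds share an atom and leaves out all else in a structure; in size the members go up to 10 non-hydrogen atoms. The reactant is an open-chain diene whose backbone runs C7, C2, C1, C4, with C2-C7 and C1-C4 drawn as double bonds and C1-C2 as the single bond between them. C4 and C7 are the two ends of that backbone, and each bears one hydrogen and its group. C1 and C2 are the inner carbons, and the methyl group on C1 is one bond from C4. C4-C7 forms between the two ends. C2-C7 drops to a single bond, C1-C4 drops to a single bond, and C1-C2 rises to a double bond. The product is a cyclobutene: a four-membered carbon ring closed by the new bond, with its one double bond at C1-C2. C4 now bears the amino group and a hydrogen, C7 the methyl group and a hydrogen, and both are saturated ring carbons. In this class one molecule passes through the saddle point; its barriers here are measured from the minimum at the reactant end of the path, at B3LYP-D3(BJ)/def2-SVP, gas phase, on that level's own geometries and harmonic frequencies. To the electronic barrier is added the change in zero-point energy, the energy that a molecule's vibrations keep even at absolute zero. In electronic energy the barrier is 36.0 kcal/mol, with zero-point energy 34.8 kcal/mol: this step's correction comes to -1.2 kcal/mol. Over 344 counted steps of the class: a median correction of -1.3 kcal/mol, -1.8 kcal/mol to -0.8 kcal/mol for four in five; this step's correction lies inside that range. With 1.3 kcal/mol taken off, the electronic barrier met the barrier with zero-point energy within 0.5 kcal/mol in at least four of five counted steps; the same serves for a further step of the class. The rule's answer for this step is 34.7 kcal/mol, the calculated barrier 34.8 kcal/mol; they part by 0.1 kcal/mol: inside the margin.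

How often such an estimate holds was counted on some computed cases of the class; for further cases it may hold less often.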